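`[CH:3]#[N+:8][NH-:2].C1CC1[C:1]#[CH:4]`

Of bonds to be broken outright the drawing has none; C3-C1 and N2-C4 are the two to be made in `[CH:3]#[N+:8][NH-:2].C1CC1[C:1]#[CH:4]>>C1CC1[c:1]1[cH:3][n:8][nH:2][cH:4]1`. As drawn, from left to right, this step is a 1,3-dipolar cycloaddition of a nitrile imine to an alkyne.

What does the first molecule bring? In `[CH:3]#[N+:8][NH-:2]` the atoms run C3, N8, N2: C3 carries one hydrogen and a triple bond to N8, N8 bears the positive formal charge, and N2 bears the negative one and a hydrogen.

What does the second bring? `C1CC1[C:1]#[CH:4]` is a terminal alkyne: C4 carries one hydrogen, and C1 carries a cyclopropyl group.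

What stands at the end? `C1CC1[c:1]1[cH:3][n:8][nH:2][cH:4]1` is an uncharged five-membered ring of C1, C3, N8, N2 and C4, with the cyclopropyl group on C1, between C3 and C4. C3-N8 and C1-C4, each drawn triple in its reactant, are ring bonds in this product.

Every barrier is taken from the separated molecules; the geometries are those optimised in the gas phase, and a solvent model enters by single-point energies on them; the level is B3LYP-D3(BJ)/def2-SVP throughout, and the kind of energy is electronic. This step's barrier is 8.0 kcal/mol in the gas phase and 9.4 kcal/mol in a conductor-like polarizable continuum model of toluene: the change of medium shifts the barrier by +1.4 kcal/mol. Across the 341 steps counted in this class, eight of ten shifts lie from +0.8 kcal/mol to +1.7 kcal/mol, around a median of +1.2 kcal/mol; this step is one of the counted; it lies within that span. With a further step of the class in view, the estimate of the barrier in the conductor-like model of toluene is the value in the gas phase plus 1.2 kcal/mol, the margin being 0.5 kcal/mol, the farthest that the span runs from its median; such a margin leaves the continuum model's own error aside. Carried out on this step, the rule gives 8.0 kcal/mol plus 1.2 kcal/mol, that is 9.2 kcal/mol; computed in the conductor-like model of toluene, the barrier is 9.4 kcal/mol, a distance of 0.2 kcal/mol, inside the margin; with nothing added the gap would be 1.4 kcal/mol.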